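A forecaster working blind could see the structures and the bonds that change, and could see no number of the calculation. The reaction as drawn is `c1(Cl)c[c:8](c2oc(nc2c1)-n1nc(-c2ccc(cc2)OC)c(c1)C=O)[Cl:1].c1cccc[c:5]1[O-:2]>>c1cccc[c:5]1[O:2][c:8]1c2oc(nc2cc(Cl)c1)-n1cc(C=O)c(n1)-c1ccc(cc1)OC.[Cl-:1]`. The step is an attack of an anion at an aromatic carbon that carries a halogen. In the substrate, Cl1 stands on C8, a carbon of the six-membered ring of the fused bicycle, and a second chlorine stands on the same ring. C8 is bonded to the fusion carbon that carries the ring oxygen. The phenoxide bears its negative charge on O2, which is bonded to C5. Between the two sides the C8-O2 bond forms and the C8-Cl1 bond breaks, and in the product O2 bridges C8 and C5.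

The forecaster reasoned that the negative charge from attack at C8 would go to the positions ortho and para to C8. None of these positions should place that charge on the ring nitrogen or the carbon-nitrogen double bond, so activation by delocalization would be weak. The forecaster thought that activation would come mostly from induction. The second chlorine, the ring oxygen and the azolyl substituent with its formyl-bearing pyrazole were expected to supply it. Phenoxide was thought to be a delocalized, fairly soft nucleophile. The forecaster assumed contacts between the anion and the ring hydrogens, and it reasoned that these would raise the barrier. The forecaster reasoned that weak activation would give a fairly advanced transition state. The forecaster pictured a C8-O2 bond well formed and a C8-Cl1 bond clearly stretched.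

A neural network potential named OrbMol v2 supplied the geometries and energies. Numbers mean gas-phase electronic energy, counted from the complex of the two partners, unless noted. The computation finds a 20.0 kcal/mol barrier. The blind guess of 23.0 kcal/mol for the barrier lay 3.0 kcal/mol too high. For the step as a whole there is a reaction energy of -11.1 kcal/mol from the first minimum to the last, where the products stay together as one complex. The barrier belongs to a single starting conformer.

The geometry comes next. The saddle point shows C8-O2 at 1.78 Å in the transition state, and the guess of 1.85 Å for C8-O2 was 0.07 Å too long. In the product, the computed structure shows C8-O2 of length 1.36 Å at the path's product end. GFN2-xTB gave both the charges and the Wiberg bond orders. The saddle point carries a bond order of 0.49 for C8-O2 at the saddle point, along with a bond order of 1.17 for C5-O2. As for the two partners, the phenoxide has given up charge at the transition state, and the substrate has taken up charge at the saddle point.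

The carbon-chlorine bond remains. The reactant has C8-Cl1 measuring 1.73 Å at the path's start. The saddle point carries a bond order of 0.90 for C8-Cl1 at the transition state and a C8-Cl1 distance of 1.80 Å in the transition state. The forecast of 2.10 Å for C8-Cl1 was 0.30 Å too long. The potential approximates ωB97M-V with def2-TZVPD. To match DFT on steps of this kind, the energy of the saddle point was lowered by three tenths of a kcal/mol.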